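`CC[C@H:7]1[CH2:2][C:5](C(F)(F)F)=[N:9]1`

Let us begin with the groups on the ring atoms. C7 carries an ethyl group and one hydrogen, and it is a stereocentre as drawn. C5 carries the trifluoromethyl group and is double-bonded to N9. C2 is a plain methylene, joined to both of those carbons, and N9 has no substituent of its own. The ring as drawn has four atoms, three of them carbon and one nitrogen.

On the board the step reads `CC[C@H:7]1[CH2:2][C:5](C(F)(F)F)=[N:9]1>>CC/[CH:7]=[N:9]\[C:5](C(F)(F)F)=[CH2:2]`.

The step drawn here, read from left to right, is a four-electron ring opening of a 1-azetine.

Now we compare the two sides. C2-C7 breaks. C5-N9 drops to a single bond. C2-C5 rises to a double bond, and N9-C7 rises to a double bond. The trifluoromethyl group stays on C5 and the ethyl group stays on C7, now in an open chain.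

How high is the saddle point between these two structures? And when one of us says "the barrier", which number is meant? What becomes of that number as we go from one kind of energy to the next? Where does the path end, relative to where it began?

We fix the convention here: energies are given in electronic energy at ωB97M-V/def2-TZVP//B3LYP-D3(BJ)/def2-SVP in the gas phase, unless something else is named, and a barrier is counted from the reactant at its lowest located minimum.

For this step we start with a barrier in electronic energy above the reactant at its lowest located minimum at ωB97M-V/def2-TZVP//B3LYP-D3(BJ)/def2-SVP in the gas phase that comes to 41.0 kcal/mol.

Zero-point energy is the vibrational energy that a molecule keeps even in the lowest level of each of its modes.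

With that term included, we write down a barrier in electronic energy with zero-point energy above the reactant at its lowest located minimum at ωB97M-V/def2-TZVP//B3LYP-D3(BJ)/def2-SVP in the gas phase that comes to 39.2 kcal/mol.

Enthalpy is the next entry on the board, with a barrier in enthalpy above the reactant at its lowest located minimum at ωB97M-V/def2-TZVP//B3LYP-D3(BJ)/def2-SVP in the gas phase that comes to 39.2 kcal/mol.

Then comes free energy, where we have a barrier in free energy (harmonic, 1 atm) above the reactant at its lowest located minimum at ωB97M-V/def2-TZVP//B3LYP-D3(BJ)/def2-SVP in the gas phase that comes to 37.4 kcal/mol.

Changing the standard state, we arrive at a barrier in free energy (harmonic, 1 M) above the reactant at its lowest located minimum at ωB97M-V/def2-TZVP//B3LYP-D3(BJ)/def2-SVP in the gas phase that comes to 37.4 kcal/mol.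

Now we turn to the treatment of the low modes, and the entry is a barrier in free energy (low modes after Grimme, 1 atm) above the reactant at its lowest located minimum at ωB97M-V/def2-TZVP//B3LYP-D3(BJ)/def2-SVP in the gas phase that comes to 38.4 kcal/mol.

The standard state comes up once more, and the calculation has a barrier in free energy (low modes after Grimme, 1 M) above the reactant at its lowest located minimum at ωB97M-V/def2-TZVP//B3LYP-D3(BJ)/def2-SVP in the gas phase that comes to 38.4 kcal/mol.

Written as a shift, going from electronic energy to free energy (low modes after Grimme, 1 M) at B3LYP-D3(BJ)/def2-SVP in the gas phase lowers the barrier, counted from the reactant at its lowest located minimum, by 2.6 kcal/mol.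

That leaves the end of the path.

The geometry level shows a -7.5 kcal/mol reaction energy in electronic energy between the minima at the two ends of the path at B3LYP-D3(BJ)/def2-SVP in the gas phase.

The step has a -3.2 kcal/mol reaction energy in electronic energy between the minima at the two ends of the path at ωB97M-V/def2-TZVP//B3LYP-D3(BJ)/def2-SVP in the gas phase.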